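The trifluoromethyl member is drawn as `C/[N+:5]([O-:6])=[CH:2]/C1CC1.FC(F)(F)C[C:9]#[CH:8]>>C[N:5]1[O:6][CH:8]=[C:9](CC(F)(F)F)[C@H:2]1C1CC1`, and the fluoro member as `C/[N+:5]([O-:6])=[CH:2]/C1CC1.FC[C:9]#[CH:8]>>C[N:5]1[O:6][CH:8]=[C:9](CF)[C@@H:2]1C1CC1`. The pair shown is made of two reactions of a single class: from left to right as drawn, a 1,3-dipolar cycloaddition of a nitrone to an alkyne each time.

From one member to the other, one group is changed: where the trifluoromethyl member has a trifluoromethyl group, the fluoro member has a fluorine atom. On the left-hand side of each reaction stand two molecules. One is the same nitrone in both members, with its C2-N5 double bond, a positive formal charge on N5 and a negative one on O6. The other is an alkyne whose triple bond runs between C9 and the end carbon C8, and this molecule carries the changed group. On the right-hand side of each stands a single molecule, built on a ring of five atoms: N5, O6, C8, C9 and C2. For both members, the right-hand side has two bonds that the left-hand side has not: C2-C9 and O6-C8. The double bond C2-N5 drops to a single bond, the triple bond C9-C8 is a double bond on the right, and the formal charges on N5 and O6 are gone. On both sides of each reaction, the changed group stands on a methylene carbon bonded to C9. That methylene lies between the group and C9, so the group sits on no atom whose bonds change and next to none.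

Which member has the lower, that is the more negative, reaction energy is said only for differences above 1.0 kcal/mol; structures are not part of the comparison: reactants and products are those optimised at B3LYP-D3(BJ)/def2-SVP for both levels; one definition serves both members: right-hand side less left-hand side, taken between the separate, relaxed molecules of the two sides; the four reaction energies are electronic energies, computed for the gas phase. At B3LYP-D3(BJ)/def2-SVP the trifluoromethyl member shows a reaction energy of -51.8 kcal/mol, the fluoro member one of -52.7 kcal/mol; with a difference of 0.9 kcal/mol no lower member is named. At B3LYP-D3(BJ)/def2-TZVP, -42.2 kcal/mol is computed as the reaction energy of the trifluoromethyl member, -43.7 kcal/mol as that of the fluoro member: a difference of 1.5 kcal/mol, and the fluoro member lies lower. Run the fluoro member's reaction forwards and the trifluoromethyl member's backwards, on paper: the energy of that exchange is the fluoro member's reaction energy less the trifluoromethyl member's. From B3LYP-D3(BJ)/def2-SVP to B3LYP-D3(BJ)/def2-TZVP, +9.6 kcal/mol is the shift of the trifluoromethyl member's reaction energy and +9.0 kcal/mol that of the fluoro member's; that takes the difference from -0.9 kcal/mol to -1.5 kcal/mol: a change of 0.6 kcal/mol. Within the class (301 counted pairs from 307 reactions), signs aside, the median is 7.6 kcal/mol for a reaction energy's shift and 0.6 kcal/mol for a difference's change, and 1.0 kcal/mol bounds the change in eight pairs out of ten; a lower member can be named at B3LYP-D3(BJ)/def2-SVP in 193 pairs: at B3LYP-D3(BJ)/def2-TZVP the same member is lower in 177, the other in none, and the call is too close in 16; this pair was itself counted. For a pair of the class that was not counted, the difference at B3LYP-D3(BJ)/def2-TZVP can be put equal to the one at B3LYP-D3(BJ)/def2-SVP, a rule that is off by 1.0 kcal/mol or less eight times out of ten; the ranking is kept in 177 of 193 ranked pairs; for a single reaction energy the median shift is 7.6 kcal/mol, two times the difference's 0.6 kcal/mol or more; what is measured is the change of level, not the error of either level. This pair: a change of 0.6 kcal/mol in the difference, within the 1.0 kcal/mol that covers eight pairs in ten; at B3LYP-D3(BJ)/def2-SVP no lower member can be named, while at B3LYP-D3(BJ)/def2-TZVP the fluoro member lies lower.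

How often such an estimate holds was counted on some computed cases of the class; for further cases it may hold less often.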